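Question: for `[H]/N=[C:7](/[C:3](=C)[CH3:1])[N:9](C)C>>C[N:9](C)[CH3:1].C=[C:3]=[C:7]=N`, which bonds change, how far has each come at the saddle point, and how high is the barrier?

The answer begins with the drawn structures. The reactant `[H]/N=[C:7](/[C:3](=C)[CH3:1])[N:9](C)C` has an imine carbon, C7, that bears three neighbours: the imine nitrogen with its hydrogen, the dimethylamino nitrogen N9, and the alkene carbon C3. C3 in turn carries a terminal methylene group and the methyl carbon C1. The products are `C[N:9](C)[CH3:1]`, in which N9 bears three methyl groups, and `C=[C:3]=[C:7]=N`, a linear chain of cumulated double bonds. Three bonds have to change as drawn. C1-N9 forms. C1-C3 breaks. N9-C7 breaks. C7-C3, drawn single in the reactant, rises to a double bond in the product. The four reacting atoms C1, C3, C7 and N9 make up a ring of four atoms at the transition state.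

What would one expect from the structures alone? The forecaster reasoned that the lone pair on N9 would be shared with the imine at C7 in the reactant. It reasoned that turning this lone pair toward C1 should cost that conjugation, so that N9-C7 should be weakened and stretched at the saddle point. The forecaster thought that the methyl group would have no orbital to support a bridged arrangement, and that it should sit roughly evenly between C3 and N9 with a long contact to nitrogen. The forecaster concluded that N9-C7 should have lost a larger share of its bond order than C1-N9 had won. The forecaster judged that an alkyl shift in a ring of four atoms would be costly, and it expected a product side high in energy with the barrier above that.

Now the geometry of the saddle point. The calculation gives lengths of 2.04 Å for C1-N9 and 2.34 Å for C1-C3 and 1.48 Å for N9-C7 at the transition state. On the contact between methyl carbon and nitrogen: the forecast of 2.15 Å for C1-N9 came out 0.11 Å too long, which counts as a hit. On the bond from nitrogen to the imine carbon: the forecast of 2.05 Å for N9-C7 came out 0.57 Å too long.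

How far has each bond come? For what comes next, charges are IAO charges and bond orders are Wiberg bond orders in the IAO basis, at B3LYP-D3(BJ)/def2-SVP on the data set's geometries. The calculation gives C1-N9 with a bond order of 0.44 at the transition state and C1-C3 with a bond order of 0.43. Set against the bond to the imine carbon, the bond order of C1-C3 at the transition state, 0.43, is smaller than that of N9-C7, 0.89. In shares of the whole change, C1-N9 has made 43% of its change in bond order at the transition state, and C1-C3 has made 58% of its change in bond order. For the third bond, N9-C7 has made 20% of its change in bond order. On the two bonds at nitrogen: the blind forecast that N9-C7 would be further along than C1-N9 at the transition state does not hold: at the transition state, N9-C7 is less advanced than C1-N9. The carbon-carbon bond of the ring that stays appears as C7-C3 with a bond order of 1.20 at the transition state. On the position of the saddle point between the two sides: on average the three forming and breaking bonds stand at 40% of their change in bond order, and the transition state is central.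

Where does the charge sit in the ring? The calculation gives a charge of -0.32 e on C1 at the transition state and a charge of -0.09 e on N9.

Only now the energies. For these, the level is B3LYP-D3/TZVP in the gas phase and the energies are given in electronic energy, unless something else is named; a barrier is counted from the reactant as the data set optimised it on its own. The RGD1 data set reports no path followed from this saddle point at a DFT level; it assigned the saddle point to this reaction with a trained classifier; the energies, at B3LYP-D3/TZVP, are the set's own, and the bond orders and charges are ours, at B3LYP-D3(BJ)/def2-SVP on the set's geometries. The calculation gives a barrier in electronic energy at B3LYP-D3/TZVP in the gas phase (above the reactant as the data set optimised it on its own) that comes to 108.2 kcal/mol. On the height of the barrier: the blind forecast of 62.0 kcal/mol for the barrier in electronic energy at B3LYP-D3/TZVP in the gas phase (above the reactant as the data set optimised it on its own) came out 46.2 kcal/mol too low. For the two sides set next to each other the calculation gives a reaction energy in electronic energy at B3LYP-D3/TZVP in the gas phase (between the molecules of the two sides, each as the data set optimised it on its own) that comes to 51.1 kcal/mol. For the back reaction, trimethylamine adding to the cumulene, the calculation gives a 57.1 kcal/mol reverse barrier in electronic energy at B3LYP-D3/TZVP in the gas phase (above the separate products, each as the data set optimised it on its own).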